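`CCOC(=O)[C@H:8]([CH:6]=[CH2:9])[O:2][C:7]#[N:3]`

Student: In the rearrangement of this allyl cyanate to the allyl isocyanate, how do I follow what the bonds do along the way?

Begin with the bonds that have to be made and broken. N3-C9 forms, and O2-C8 breaks. The starting material is `CCOC(=O)[C@H:8]([CH:6]=[CH2:9])[O:2][C:7]#[N:3]`. In it C8 carries the ester group, the vinyl group made of C6 and C9, and the oxygen O2. O2 is joined to C7, and C7 holds a triple bond to N3. The product is `CCOC(=O)/[CH:8]=[CH:6]/[CH2:9][N:3]=[C:7]=[O:2]`. There N3 is attached to the methylene carbon C9, and the oxygen has left C8.

Four other bonds adjust as well, and you can read each of them off the two drawings. C8-C6 rises to a double bond. C6-C9 drops to a single bond. C7-O2 rises to a double bond. N3-C7 drops to a double bond. Now count around the reacting atoms: O2, C7, N3, C9, C6, C8, and again O2. The reacting atoms form a ring of six atoms at the transition state, and there the ester carbonyl group is s-cis to the forming C8-C6 double bond.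

The drawings leave several things open. How high is the barrier? Where on the path does the transition state lie? Do N3-C9 and O2-C8 change together, or one after the other?

Two conventions come ahead of any number. On energies, what follows is electronic energy at B3LYP-D3(BJ)/def2-SVP in the gas phase wherever nothing else is named, with each barrier counted from the minimum at the reactant end of the path. On the bonds, by bond order is meant the Wiberg bond order in the IAO basis, by charge the IAO charge.

Now walk the path from the reactant end, and keep your eye on two distances: the one from N3 across to C9, and the one from O2 to C8. For a point close to the start of the stretch, the calculation finds that at 2% of the stretch of the path in which the bonds change the electronic energy at B3LYP-D3(BJ)/def2-SVP in the gas phase is 5.2 kcal/mol above the minimum at the reactant end of the path, with N3-C9 at 2.83 Å (bond order 0.02), O2-C8 at 1.56 Å (0.76).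

Next, go on to the top of the energy profile and look at the same two contacts again. Ask yourself what each length and each bond order has become. In the optimised saddle-point structure, at 28% of that stretch the energy is 10.9 kcal/mol, with N3-C9 at 2.55 Å (bond order 0.14), O2-C8 at 1.97 Å (0.39).

Where on the path does the top lie? In the calculation, the transition state comes at 28% of the stretch of the path in which the bonds change.

How high is the climb, then? Along the path itself it comes out as a 10.9 kcal/mol barrier in electronic energy above the minimum at the reactant end of the path at B3LYP-D3(BJ)/def2-SVP in the gas phase. A single-point energy on the same geometries yields a 16.4 kcal/mol barrier in electronic energy above the minimum at the reactant end of the path at ωB97M-V/def2-TZVP//B3LYP-D3(BJ)/def2-SVP in the gas phase.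

One question is still open, the one about the sequence of the two bonds. Here the computed bond orders along the whole path speak: along the path N3-C9 lags behind O2-C8.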